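Student: How high is the climb when this tertiary amine takes up an ethyl group from its chloride, and where along the path do the bonds change?

Tutor: Let us start with what the drawing shows, and take it slowly: `CCCC[N:8](C)C.C[CH2:1][Cl:7]>>CCCC[N+:8](C)(C)[CH2:1]C.[Cl-:7]`. On the left, nitrogen N8 carries two methyl groups and a butyl chain. Its partner has carbon C1 in the middle, with a methyl group on one side and chlorine Cl7 on the other. Both partners are neutral as drawn. On the right, N8 bears four carbon groups and a formal positive charge, and Cl7 stands alone as chloride. Two bonds are in play: N8-C1 forms and C1-Cl7 breaks. The step drawn here, read from left to right, is a Menshutkin reaction (an amine with an alkyl halide).

Before any numbers, consider what one would expect from the structures alone, as a blind forecaster argued it. The forecaster reasoned that neutral partners would have to create charge on the way. It thought chloride a decent leaving group but no excellent one, and it guessed a value for the barrier from these two points. The forecaster reasoned that the transition state should resemble the ion pair, since charge is being created. It expected C1-Cl7 to stretch and weaken ahead of N8-C1, and it expected a late transition state. The forecaster pictured a single transition state and continuous motion with no intermediate, so it expected a path in one stage.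

Now the calculation. What follows is electronic energy at B3LYP-D3(BJ)/ma-def2-SVP (with p functions on hydrogen) in a conductor-like polarizable continuum model of acetonitrile wherever nothing else is named, with each barrier counted from the complex of the two partners; the geometries were optimised in that medium too. Bond orders are Wiberg bond orders in the IAO basis and charges are IAO charges.

The bonds to watch are N8-C1 and C1-Cl7, and at 24% of the stretch of the path in which the bonds change the electronic energy at B3LYP-D3(BJ)/ma-def2-SVP (with p functions on hydrogen) in a conductor-like polarizable continuum model of acetonitrile is 8.1 kcal/mol above the complex of the two partners, with N8-C1 at 2.47 Å (bond order 0.15), C1-Cl7 at 2.16 Å (0.66).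

Where does the transition state lie? The transition state comes at 37% of the stretch of the path in which the bonds change. The blind forecast that the transition state would be late does not hold: judged by how far the bond changes have come, the transition state is early.

For the height of that saddle point, the calculation gives a barrier in electronic energy above the complex of the two partners at B3LYP-D3(BJ)/ma-def2-SVP (with p functions on hydrogen) in a conductor-like polarizable continuum model of acetonitrile that comes to 9.5 kcal/mol. Beside it stands a barrier in electronic energy above the complex of the two partners at ωB97M-V/def2-TZVP//B3LYP-D3(BJ)/ma-def2-SVP (with p functions on hydrogen) in a conductor-like polarizable continuum model of acetonitrile that comes to 16.0 kcal/mol. As to the height, the blind forecast of 22.0 kcal/mol for the barrier in electronic energy above the complex of the two partners at B3LYP-D3(BJ)/ma-def2-SVP (with p functions on hydrogen) in a conductor-like polarizable continuum model of acetonitrile came out 12.5 kcal/mol too high.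

Now the sequence of the two bonds. The blind forecast that C1-Cl7 would change before N8-C1 along the path has the numbers leaning in its favour: the bond orders put C1-Cl7 ahead, though the lead is not large enough on every measure for a firm call. The forecast that the path would run in one stage holds: along the path the bonds change in one stage.

Beyond the saddle point the bonds to read are again N8-C1 and C1-Cl7: at 98% of the stretch of the path in which the bonds change the electronic energy at B3LYP-D3(BJ)/ma-def2-SVP (with p functions on hydrogen) in a conductor-like polarizable continuum model of acetonitrile is 14.5 kcal/mol below the complex of the two partners, with N8-C1 at 1.68 Å (bond order 0.83), C1-Cl7 at 2.87 Å (0.04). The point at 98% of that stretch is not the path's end: its energy stands 14.4 kcal/mol above the minimum at the product end of the path. The step comes out with a reaction energy in electronic energy between the minima at the two ends of the path at B3LYP-D3(BJ)/ma-def2-SVP (with p functions on hydrogen) in a conductor-like polarizable continuum model of acetonitrile that comes to -28.9 kcal/mol.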